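`C[C:4]1(C)[O:6][C:2](=O)[C:9]1(C)C`

Student: How high is the barrier for this ring to split off carbon dioxide, and how far does the number depend on the level at which it is quoted?

Tutor: Look at the ring of atoms in which the bonds change. At the saddle point the reacting atoms C4, O6, C2 and C9 form a ring of four atoms. Now read the starting molecule, `C[C:4]1(C)[O:6][C:2](=O)[C:9]1(C)C`. C4 carries two methyl groups and is bonded to O6. O6 is bonded to the carbonyl carbon C2. C2 is bonded to C9, which also carries two methyl groups, and C9 is bonded back to C4.

The products are `C[C:4](C)=[C:9](C)C` and `O=[C:2]=[O:6]`. To get there, two bonds break. C9-C2 breaks, and C4-O6 breaks. What remains of the ring are two opposite edges. C4-C9 rises to a double bond and becomes the middle of the alkene with its four methyl groups. C2-O6 rises to a double bond, so that C2 ends with two doubly bonded oxygen atoms. No new bond forms between atoms that were apart.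

The structures tell you this much and leave the energies open. How high is the saddle point above the reactant? What energy separates the two ends of the path? And what do other levels give on the same set of optimised structures?

A convention comes before any energy: barriers are counted from the minimum at the reactant end of the path; unless something else is named they are given in electronic energy, in the gas phase, at B3LYP-D3(BJ)/def2-SVP. The saddle point and the minima on both sides were optimised at that level, and every other level is a single point on those structures. For the splitting of the ring the calculation finds a 33.5 kcal/mol barrier in electronic energy above the minimum at the reactant end of the path at B3LYP-D3(BJ)/def2-SVP in the gas phase. The two ends of the path are separated by a reaction energy of -11.0 kcal/mol in electronic energy between the minima at the two ends of the path at B3LYP-D3(BJ)/def2-SVP in the gas phase.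

Now take the other levels by name, beginning with the one that keeps the same basis set. Here the result is a 34.5 kcal/mol barrier in electronic energy above the minimum at the reactant end of the path at B3LYP/def2-SVP//B3LYP-D3(BJ)/def2-SVP in the gas phase. As for the shift, set against B3LYP-D3(BJ)/def2-SVP, B3LYP/def2-SVP//B3LYP-D3(BJ)/def2-SVP moves the barrier, counted from the minimum at the reactant end of the path, by 1.0 kcal/mol, which counts as about the same, both in electronic energy in the gas phase. Along with it comes a reaction energy of -12.2 kcal/mol in electronic energy between the minima at the two ends of the path at B3LYP/def2-SVP//B3LYP-D3(BJ)/def2-SVP in the gas phase.

The next two levels both carry the other basis set. One of them yields a 39.0 kcal/mol barrier in electronic energy above the minimum at the reactant end of the path at M06-2X/def2-TZVP//B3LYP-D3(BJ)/def2-SVP in the gas phase. Set against B3LYP-D3(BJ)/def2-SVP, M06-2X/def2-TZVP//B3LYP-D3(BJ)/def2-SVP raises the barrier, counted from the minimum at the reactant end of the path, by 5.4 kcal/mol, both in electronic energy in the gas phase. Its value for the whole step is a reaction energy of -9.4 kcal/mol in electronic energy between the minima at the two ends of the path at M06-2X/def2-TZVP//B3LYP-D3(BJ)/def2-SVP in the gas phase.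

The remaining level has a 38.5 kcal/mol barrier in electronic energy above the minimum at the reactant end of the path at ωB97M-V/def2-TZVP//B3LYP-D3(BJ)/def2-SVP in the gas phase. For the step as a whole it has a reaction energy of -7.5 kcal/mol in electronic energy between the minima at the two ends of the path at ωB97M-V/def2-TZVP//B3LYP-D3(BJ)/def2-SVP in the gas phase. Set against B3LYP-D3(BJ)/def2-SVP, ωB97M-V/def2-TZVP//B3LYP-D3(BJ)/def2-SVP raises the barrier, counted from the minimum at the reactant end of the path, by 4.9 kcal/mol, both in electronic energy in the gas phase.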